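`C[C@@H:3]1[CH:4]=[C:6](OC(F)(F)F)[CH2:2][C:5](=O)[O:1]1`

A methyl group on C3 and a trifluoromethoxy group on C6 are the substituents at the reacting atoms of the step `C[C@@H:3]1[CH:4]=[C:6](OC(F)(F)F)[CH2:2][C:5](=O)[O:1]1>>C/[CH:3]=[CH:4]/[C:6](OC(F)(F)F)=[CH2:2].O=[C:5]=[O:1]`. The step drawn here, read from left to right, is a retro-hetero-Diels-Alder loss of carbon dioxide from a 3,6-dihydro-2-pyranone to a diene.

The reactant `C[C@@H:3]1[CH:4]=[C:6](OC(F)(F)F)[CH2:2][C:5](=O)[O:1]1` is a six-membered ring of five carbons and one oxygen. Read around the ring, the atoms run O1, C5, C2, C6, C4, C3, and back to O1. C5 is the carbonyl carbon of the ester group: it bears an oxygen outside the ring by a double bond, and its ring neighbours are O1 and C2. C2 is a methylene carbon between C5 and C6, and it bears two hydrogens and no other group. C6 and C4 share the one double bond of the ring. C6 bears the trifluoromethoxy group through that group's oxygen, and C4 bears one hydrogen. C3 is the stereocentre of the reactant, and it bears the methyl group, one hydrogen and O1.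

Two ring bonds break in this step, C2-C5 and C3-O1, and the ring opens into two fragments. O1-C5 rises to a double bond. C5 and its two oxygens leave as carbon dioxide, `O=C=O`. The four carbons C2, C6, C4 and C3 remain as an open chain, the diene `[CH2:2]=[C:6](/[CH:4]=[CH:3]/C)OC(F)(F)F`. C2-C6 rises to a double bond, C4-C3 rises to a double bond, and C6-C4 drops to a single bond. C2 is now a methylene end, the trifluoromethoxy group stands on C6, and the methyl group on C3 stands trans to C6 across the new double bond, with the stereocentre gone.

B3LYP-D3(BJ)/def2-SVP, gas phase, for energies, geometries and harmonic frequencies alike; in this class one molecule passes through the saddle point, and both barriers count from the reactant at its lowest located minimum. Zero-point energy is what a molecule's vibrations keep at absolute zero; a barrier takes in its change from starting point to saddle point. A correction of -2.3 kcal/mol leads from 33.0 kcal/mol in electronic energy to 30.7 kcal/mol with zero-point energy. Four in five of 491 counted reactions of the class show a correction from -2.8 kcal/mol to -2.1 kcal/mol, median -2.5 kcal/mol. Among these reactions a correction of -2.5 kcal/mol brought the electronic barrier to the one with zero-point energy, within a margin of 0.4 kcal/mol, in at least four cases in five. 33.0 kcal/mol less 2.5 kcal/mol leaves 30.5 kcal/mol; computed: 30.7 kcal/mol; the gap, 0.2 kcal/mol, lies inside the margin.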